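In `[CH:2]#[N+:1][NH-:8].CC(C)(C)/[CH:3]=[CH:7]/[N+](=O)[O-]>>CC(C)(C)[C@H:3]1[CH:2]=[N:1][NH:8][C@@H:7]1[N+](=O)[O-]`, C2-C3 and N8-C7 are the bonds that have to be made; what else has to change between the left side and the right, and what does each reacting atom carry?

As drawn, from left to right, this step is a 1,3-dipolar cycloaddition of a nitrile imine to an alkene.

C2, N1 and N8 make up a chain of three heavy atoms in the first molecule on the left. C2 carries one hydrogen and a triple bond to N1. N1 carries the formal positive charge and a single bond to N8. N8 carries one hydrogen and the formal negative charge. The two ends of that chain, C2 and N8, are the atoms that take up the new bonds.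

The alkene has C3 and C7 joined by a double bond, with one hydrogen on each. C3 also carries a tert-butyl group, C7 a nitro group, and the two groups are drawn trans across the double bond.

Now pair the atoms. C2 meets C3, the carbon with the tert-butyl group, and a new bond C2-C3 forms. N8 meets C7, the carbon with the nitro group, and a new bond N8-C7 forms. C3-C7 drops to a single bond, and C2-N1 drops from a triple to a double bond. The link between N1 and N8 is drawn single on both sides of the arrow.

What is new on the right is a ring of five atoms, closed through those two new bonds. In it C2 keeps its hydrogen, N8 keeps its hydrogen, and the formal charges of the chain are gone. C3 and C7 are now stereocentres, each bearing one hydrogen and its group.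

Barriers from the complex of the two partners, in electronic energy, in the gas phase, on geometries optimised at B3LYP-D3(BJ)/def2-SVP. From the separated molecules this step's barrier at B3LYP-D3(BJ)/def2-SVP reads 1.0 kcal/mol; they first bind to a complex 9.4 kcal/mol below them, and from that complex the barriers here are counted. One caution: in a basis of this size each partner borrows the other's basis functions once the two are close, which lowers the complex and the transition state by a few kcal/mol against the separated molecules (basis-set superposition). The barrier of this step: 10.4 kcal/mol at B3LYP-D3(BJ)/def2-SVP; 10.3 kcal/mol at B3LYP-D3(BJ)/def2-TZVP; the move, -0.1 kcal/mol. In its class, 285 steps computed alike, the same change comes to +0.7 kcal/mol in the median and to between +0.1 kcal/mol and +1.5 kcal/mol in eight of ten: this step lies under the lower end of that span. A next step of this class computed alike: its barrier at B3LYP-D3(BJ)/def2-SVP plus the class's median, give or take 0.8 kcal/mol, is what to expect at B3LYP-D3(BJ)/def2-TZVP: it held in eight of ten or more of these steps. This step's own sum, 11.1 kcal/mol, misses its barrier at B3LYP-D3(BJ)/def2-TZVP by 0.8 kcal/mol: within the allowance; that allowance is the span's longer side: a step can lie beyond the nearer end of the span and within the allowance; without the median added the miss is 0.1 kcal/mol; this step is one of the 285 steps counted.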